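`FC(F)(F)[C:4]([CH:3]=[CH2:2])=[O:5].C1CO[CH:1]=[CH:6]C1>>FC(F)(F)[C:4]1=[CH:3][CH2:2][C@H:6]2CCCO[C@H:1]2[O:5]1`

`[CH2:2]=[CH:3][CH:4]=[O:5].C1CO[CH:1]=[CH:6]C1>>C1CO[C@@H:1]2[O:5][CH:4]=[CH:3][CH2:2][C@@H:6]2C1`

Read from left to right, both reactions drawn here are of one class: each is a hetero-Diels-Alder reaction of a heterodiene with an alkene.

The single change between the two structures lies on C3: the trifluoroacetyl member bears a trifluoroacetyl group there and the formyl member a formyl group. Those groups share C4 and O5, and they part at the substituent on C4, a trifluoromethyl group in the trifluoroacetyl member and a hydrogen in the formyl member. In each member the heterodiene is the four-atom chain C2, C3, C4, O5, with a terminal methylene at C2, and the alkene is dihydropyran, whose C6-C1 double bond has C1 attached to the ring oxygen. Two bonds form in both reactions: C2-C6 and O5-C1. No bond breaks outright. C2-C3 drops to a single bond, C4-O5 drops to a single bond, C6-C1 drops to a single bond, and C3-C4 rises to a double bond. C4, the atom that holds the changed substituent, gains no bond partner and loses none; it stands next to O5, which gains the new bond to C1. Each product is a bicycle: a new six-membered ring of O5, C4, C3, C2, C6 and C1 is fused to the original ring along C6-C1, with its double bond between C3 and C4. C1 ends up bonded to two oxygens.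

One set of geometries, from B3LYP-D3(BJ)/def2-SVP, serves both kinds of energy, and the harmonic frequencies come from there too; the level and the medium stay the same throughout: B3LYP-D3(BJ)/def2-SVP, in the gas phase; gaps of 1.0 kcal/mol or less are left uncalled; either member's barrier starts from the separated molecules; a free energy here means 298.15 K and an ideal gas at 1 atm for every molecule; the free energy, unlike the electronic energy, counts that two separate molecules give up free motion to reach one saddle point. The members are compared by their exo transition states, and the endo ones are left out.

In electronic energy, the trifluoroacetyl member has a barrier of 10.8 kcal/mol and the formyl member one of 16.8 kcal/mol; the trifluoroacetyl member's is the lower by 6.0 kcal/mol.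

In free energy one finds a barrier of 25.7 kcal/mol for the trifluoroacetyl member and of 31.5 kcal/mol for the formyl member: the two lie 5.8 kcal/mol apart, and the trifluoroacetyl member has the lower barrier.

The change from electronic energy to free energy moves the trifluoroacetyl member's barrier by +14.9 kcal/mol and the formyl member's by +14.7 kcal/mol: the gap (the formyl member's barrier less the trifluoroacetyl member's) goes from +6.0 kcal/mol to +5.8 kcal/mol and so moves by 0.2 kcal/mol.

Across 110 counted pairs of 138 reactions in this class, a barrier's move has a median size of 14.5 kcal/mol, a gap's move one of 0.2 kcal/mol, and eight of ten gaps move by no more than 0.4 kcal/mol; where the gap is called in electronic energy, in 65 pairs, the order holds in free energy in 64, turns in none and is too close to call in 1; this pair is one of those counted.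

For a further pair of this class, what the gap is in electronic energy serves as the estimate in free energy, and eight of ten stay within 0.4 kcal/mol of that; the barriers themselves move at least twice as far: 14.5 kcal/mol in the median against 0.2 kcal/mol; these numbers leave aside how near the harmonic treatment comes to the truth.

Worked on this pair: a move of 0.2 kcal/mol, within the allowance of 0.4 kcal/mol; the pair's order holds: the trifluoroacetyl member has the lower barrier in electronic energy and in free energy.

How often such an estimate holds was counted on some computed cases of the class; for further cases it may hold less often.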